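Student: How far along its path does the saddle point of this step lie, and where does that stand among steps of its kind?

Tutor: Let us start at the reactant end of the path, before any bond has begun to change, and keep the whole step in view while we do. It reads `C/[N:2]=[CH:3]/[CH:7]=[N+:1]=[N-:4]>>C[n:2]1[cH:3][cH:7][n:1][n:4]1`. The step drawn here, read from left to right, is a ring closure of an alpha-diazoimine to a 1,2,3-triazole.

Take the reactant `C/[N:2]=[CH:3]/[CH:7]=[N+:1]=[N-:4]` from left to right, one atom at a time. A methyl group sits on N2, the imine nitrogen. N2 is joined by a double bond to C3, and C3 carries one hydrogen. C3 is joined by a single bond to C7, which also carries one hydrogen and is the carbon of the diazo group. From C7 the chain runs on through N1, drawn with a formal positive charge, to N4 at its end, drawn with a formal negative charge. N4 carries nothing else. The open chain N2, C3, C7, N1, N4 holds five atoms, with the methyl group outside it.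

Now look at the product `C[n:2]1[cH:3][cH:7][n:1][n:4]1`. The same five atoms make up a five-membered ring, and no formal charge is drawn on it. N2 still bears the methyl group, C3 and C7 still bear one hydrogen each, and N1 and N4 bear no substituent. N2 and N4, the two ends of the old chain, are now neighbours.

So what has to change between these two structures? The two ends of the chain must meet. N2-N4 is the one new bond, and it closes the ring. Nothing is lost from the molecule, and every atom of the reactant is still there in the product. N2-C3 drops to a single bond. C3-C7 gains double-bond character. C7-N1 drops to a single bond, and N1-N4, drawn double in the diazo group, becomes a bond of the ring.

At the reacting atoms, then, the substituents are few. The new bond joins N2, with its methyl group, to the bare terminal nitrogen N4, and the atoms next to these two are C3, with its hydrogen, and N1.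

How far a bond has come means the share that it has made of its change in Wiberg bond order between the path's two ends; energies are electronic, at B3LYP-D3(BJ)/def2-SVP, in the gas phase, counted from the minimum at the reactant end of the path. The barrier comes to 7.9 kcal/mol, the reaction energy to -22.2 kcal/mol. At the saddle point N2-N4 measures 2.27 Å (bond order 0.32). The 54 steps of its class, computed alike, have a median of 20% for how far the forming bond has come at the saddle point, and eight of ten lie between 16% and 23%; here it is 21%: this step lies inside that span. These steps split at their median reaction energy, -22.4 kcal/mol: the more downhill half has its saddle points at a median of 19%, the other half at 21%: in this class the bonds have come less far at the saddle points of the more downhill steps; this step is of the less downhill half. Three classes, computed alike and ordered by their median reaction energies, each with that median and, behind it, the median of how far the bonds have come at its saddle points: 274 steps of the kind a retro-Diels-Alder loss of dinitrogen from a 3,6-dihydropyridazine to a diene: -31.5 kcal/mol, 38%; this step's own class, 54 steps: -22.4 kcal/mol, 20%; 158 steps of the kind a loss of carbon monoxide from a furan-2,3-dione to an alpha-oxoketene: +18.8 kcal/mol, 69%. Eight of ten or more of the steps of this step's class keep within 4 points of its median; allow for as much on a next step of the class; less far the more downhill that next step is.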